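The reaction as drawn is `C(=O)(N(c1c(Cl)ccc(-c2nc3c(cccc3)s2)[c:2]1)C[CH:4]=[CH2:9])c1cc([N+]([O-])=O)ccc1Cl>>[O-][N+](c1cc(C(N2c3c(Cl)ccc([c:2]3[C@H:4](C2)[CH2:9])-c2nc3c(cccc3)s2)=O)c(cc1)Cl)=O`. In the reactant, C2 is the radical carbon of an aromatic ring. One neighbour of C2 carries the benzothiazolyl group, and the other carries the amide nitrogen. A chlorine sits on the ring carbon next to that nitrogen-bearing carbon. The nitrogen also holds a benzoyl group, with a chlorine and a nitro group on its ring, and an allyl group, whose double bond joins C4 and C9. The new bond C4-C2 forms, and C9-C4 falls to a single bond, which leaves the radical on C9 in the product. The change drawn is an attack of an aryl radical on an allyl group that closes a five-membered ring.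

The forecaster reasoned that aryl radicals were among the most reactive carbon radicals. Addition to an unactivated alkene should therefore be strongly exothermic. The transition state should then be early, with the forming bond remaining long. The forecaster thought that the short tether would raise the barrier a little, but it judged the electronic barrier to be small.

The alkene shows C9-C4 of length 1.32 Å at the path's reactant end. Between the reacting carbons, the computation returns C4-C2 measuring 2.31 Å at the saddle, alongside C9-C4 measuring 1.34 Å in the transition state. The forecast of 2.32 Å for C4-C2 came out 0.01 Å too long. Ring closure gives C4-C2 at 1.53 Å at the path's end and C9-C4 measuring 1.48 Å at the end of the path.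

Behind the energies and geometries stands the neural network potential OrbMol v2. The scale is gas-phase electronic energy, from the minimum on the reactant side. The step has a 1.7 kcal/mol barrier. On the height of this climb, the blind guess of 6.0 kcal/mol for the barrier turned out 4.3 kcal/mol too high. The two sides of the step differ by a reaction energy of -33.5 kcal/mol, from the first minimum to the last. The path was traced from a single starting conformer. The potential stands in for ωB97M-V in def2-TZVPD.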